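The reactant `C[C:3](C)=[C:9](O)[C:8]([NH2:2])=[O:5]` can be read atom by atom. C3 carries two methyl groups and is drawn with a double bond to C9. C9 bears a hydroxyl group and is joined to the carbonyl carbon C8. C8 holds the oxygen O5 and the amino nitrogen N2. In the product `C[C:3](C)([NH2:2])[C:9](O)=[C:8]=[O:5]` the amino group stands on C3, next to the two methyl groups, and C8 has become the middle carbon of a ketene. Two bonds are exchanged as drawn: C3-N2 forms and C8-N2 breaks. Alongside them, C9-C3 drops to a single bond and C9-C8 rises to a double bond. The atoms N2, C3, C9 and C8 make up a ring of four atoms at the transition state. No hydrogen changes its place.

From the structures alone, a forecaster expected a costly step. It reasoned that a shift of this kind across three carbon atoms would be electronically unfavourable. The forecaster argued that the delocalisation of the nitrogen lone pair into the carbonyl group would have to be given up, and that the conjugation of the enol double bond with the carbonyl group would go with it. The product was expected to lie high in energy, so the barrier was expected to be one at which thermal chemistry stops. On the sequence, the forecaster held that N2 would have to come away from C8 before it could reach C3, since the amide bond was thought to keep the nitrogen in place. The forecaster inferred that a high-lying product should give a transition state that looks like the product. It expected one continuous passage over one saddle point, and it pictured no hidden intermediate.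

Two conventions are needed before the path can be followed. For the energies, unless something else is named, an energy here is an electronic energy at B3LYP-D3(BJ)/def2-SVP in the gas phase, and a barrier is counted from the minimum at the reactant end of the path. For the bonds, the bond orders are of Wiberg's kind, in the IAO basis.

Where does the top of the path lie, and where does N2 stand between its two carbon partners there? The calculation gives this answer: 42% into the stretch of the path in which the bonds change, the electronic energy at B3LYP-D3(BJ)/def2-SVP in the gas phase stands at 68.1 kcal/mol above the minimum at the reactant end of the path; C3-N2 is 1.94 Å long (bond order 0.52), C8-N2 is 1.53 Å long (0.84). The climb to this point is a 68.1 kcal/mol barrier in electronic energy above the minimum at the reactant end of the path at B3LYP-D3(BJ)/def2-SVP in the gas phase. On the same geometries, the calculation with the second functional gives a 67.7 kcal/mol barrier in electronic energy above the minimum at the reactant end of the path at ωB97M-V/def2-TZVP//B3LYP-D3(BJ)/def2-SVP in the gas phase. On the height, the blind forecast of 60.0 kcal/mol for the barrier in electronic energy above the minimum at the reactant end of the path at B3LYP-D3(BJ)/def2-SVP in the gas phase came out 8.1 kcal/mol too low. On the place of the saddle point, the blind forecast that the transition state would be late does not hold: judged by how far the bond changes have come, the transition state is central.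

Beyond the top, the thing to watch is the distance of N2 from the ketene carbon C8, and the energy that remains once the amino group has settled on C3. Close to the product end, the calculation finds that 99% into the stretch of the path in which the bonds change, the electronic energy at B3LYP-D3(BJ)/def2-SVP in the gas phase stands at 41.8 kcal/mol above the minimum at the reactant end of the path; C3-N2 is 1.48 Å long (bond order 0.97), C8-N2 is 2.29 Å long (0.14).

Two questions about the course of the bond changes remain. On the shape of the path, the blind forecast that the path would run in one stage holds: along the path the bonds change in one stage. On the sequence of the two bonds to nitrogen, the forecast that C8-N2 would change before C3-N2 along the path has the numbers leaning against it: at the transition state they put C3-N2 ahead, though not by enough on every measure for a firm call.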